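`[CH:8]#[N+:1][O-:7].O=C1C=CC(=O)N1C[CH:6]=[CH2:5]>>O=C1C=CC(=O)N1C[C@@H:6]1[O:7][N:1]=[CH:8][CH2:5]1`

`C[C:8]#[N+:1][O-:7].O=C1C=CC(=O)N1C[CH:6]=[CH2:5]>>C[C:8]1=[N:1][O:7][C@@H:6](CN2C(=O)C=CC2=O)[CH2:5]1`

Read from left to right, both reactions drawn here are of one class: each is a 1,3-dipolar cycloaddition of a nitrile oxide to an alkene.

Both reactions use the same alkene partner: a maleimide whose ring nitrogen carries an allyl group. Its terminal carbon is C5, and C6 is the next carbon along, joined through a methylene to the imide nitrogen. The imide ring, with its own double bond, takes no part in the drawn change. The other partner is a nitrile oxide, a chain of C8, N1 and O7 with a formal plus charge on N1 and a formal minus charge on O7. In both the hydrogen member and the methyl member, two bonds form: C8-C5 and O7-C6. No bond breaks outright. C5-C6 drops to a single bond, and C8-N1 drops to a double bond. The one change between the members sits on C8, an atom that gains a bond: the hydrogen member has a hydrogen there, the methyl member a methyl group. The products are neutral five-membered rings of O7, N1, C8, C5 and C6, with the double bond between C8 and N1. C5 is now a ring methylene, and C6 is a stereocentre carrying the methylene that leads to the imide nitrogen.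

The level and the medium stay the same throughout: B3LYP-D3(BJ)/def2-SVP, in the gas phase; a barrier means, for both members, the height above the separated molecules; no lower barrier is named where the two lie within 1.0 kcal/mol; both kinds of energy rest on the geometries computed at B3LYP-D3(BJ)/def2-SVP, and the harmonic frequencies are computed there too; the zero-point-corrected energy is the electronic energy plus the zero-point energy of the harmonic vibrations.

In electronic energy the calculation gives 7.1 kcal/mol for the hydrogen member and 6.2 kcal/mol for the methyl member: the two lie 0.9 kcal/mol apart, too close to call.

The barriers in the zero-point-corrected energy are 8.8 kcal/mol for the hydrogen member and 7.4 kcal/mol for the methyl member: the two lie 1.4 kcal/mol apart, and the methyl member has the lower barrier.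

The barriers move by +1.7 kcal/mol for the hydrogen member and by +1.2 kcal/mol for the methyl member between electronic energy and the zero-point-corrected energy; the gap between the two, counted as the methyl member's barrier less the hydrogen member's, changes from -0.9 kcal/mol to -1.4 kcal/mol, by 0.5 kcal/mol.

Among 781 counted pairs that 884 reactions of the class form, by size, the median move is 0.8 kcal/mol for a barrier and 0.2 kcal/mol for a gap, and eight gaps of ten move by 0.4 kcal/mol or less; 445 of the pairs have a gap that is called in electronic energy: in the zero-point-corrected energy the order is kept in 422 of these, turned round in none and too close to call in 23; this pair is among those counted.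

As for a further pair of this class, take the gap in electronic energy as the estimate of the gap in the zero-point-corrected energy, usually to within 0.4 kcal/mol; a barrier by itself moves by 0.8 kcal/mol in the median, at least twice as far as a gap (0.2 kcal/mol); none of these numbers says how accurate the harmonic treatment is.

Here the gap moves by 0.5 kcal/mol and so lies beyond the 0.4 kcal/mol that eight of ten keep; too close to call in electronic energy, the pair's order is called in the zero-point-corrected energy: the methyl member has the lower barrier.

How often such an estimate holds was counted on some computed cases of the class; for further cases it may hold less often.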